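The bonds to make and to break can be read from the drawing, `CC(=O)[CH:7]=[N+:6]=[N-:1].CCO[CH:4]=[C:3](C)C>>CCO[C@H:4]1[C@H:7](C(C)=O)[N:6]=[N:1][C:3]1(C)C`. Two bonds form: C7-C4 and N1-C3. C7-N6 drops to a single bond, and C4-C3 drops to a single bond as well. Nothing leaves either molecule. C7 carries the acetyl group, C4 the ethoxy group and C3 two methyl groups, and the new ring runs C3, C4, C7, N6, N1 and back to C3. The step drawn here, read from left to right, is a 1,3-dipolar cycloaddition of a diazo compound to an alkene.

I can read all that off the drawing, but it tells me nothing about how high the barrier is. The saddle point and the minima on both sides were optimised at B3LYP-D3(BJ)/def2-SVP. At that saddle point the reacting atoms form a ring of five atoms, and the structure is s-trans: the oxygen of the carbonyl group on C7 lies on the side of its bond to C7 away from the double bond C7-N6. Every other level here is a single point on those same geometries. What does each of those levels do to the barrier? How high does the barrier stand at each of them? And what energy separates the two sides of the reaction? For all that comes next, unless something else is named, barriers are counted from the separated molecules and given in electronic energy, in the gas phase, at B3LYP-D3(BJ)/def2-SVP.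

Take the four other levels in turn, closing with the pair that share a functional and differ in basis set. Starting with the first of the four, in electronic energy in the gas phase, the change from B3LYP-D3(BJ)/def2-SVP to M06-2X/6-31G(d)//B3LYP-D3(BJ)/def2-SVP raises the barrier, counted from the separated molecules, by 3.0 kcal/mol. For the second, in electronic energy in the gas phase, the change from B3LYP-D3(BJ)/def2-SVP to PBE0-D3(BJ)/def2-TZVP//B3LYP-D3(BJ)/def2-SVP raises the barrier, counted from the separated molecules, by 3.1 kcal/mol. For the third, in electronic energy in the gas phase, the change from B3LYP-D3(BJ)/def2-SVP to ωB97X-D/6-311+G(d,p)//B3LYP-D3(BJ)/def2-SVP raises the barrier, counted from the separated molecules, by 4.6 kcal/mol. The fourth shares its functional with the third and has another basis set, and there in electronic energy in the gas phase, the change from B3LYP-D3(BJ)/def2-SVP to ωB97X-D/def2-TZVP//B3LYP-D3(BJ)/def2-SVP raises the barrier, counted from the separated molecules, by 7.6 kcal/mol.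

That leaves the barriers themselves. What are they, in that same order of levels? On the geometries optimised at B3LYP-D3(BJ)/def2-SVP, the saddle point's and those of the minima on both sides, the barrier in electronic energy above the separated molecules in the gas phase comes to 15.6 kcal/mol at B3LYP-D3(BJ)/def2-SVP, 18.6 kcal/mol at M06-2X/6-31G(d), 18.7 kcal/mol at PBE0-D3(BJ)/def2-TZVP, 20.2 kcal/mol at ωB97X-D/6-311+G(d,p) and 23.2 kcal/mol at ωB97X-D/def2-TZVP.

Now the reaction energies, from the two starting molecules to the ring, in the same order. For the level of the optimisation, the step has a reaction energy of -25.0 kcal/mol at B3LYP-D3(BJ)/def2-SVP in the gas phase, in electronic energy, between the separate, relaxed molecules of the two sides. The first two single points give a reaction energy of -34.5 kcal/mol at M06-2X/6-31G(d)//B3LYP-D3(BJ)/def2-SVP in the gas phase, in electronic energy, between the separate, relaxed molecules of the two sides and a reaction energy of -28.2 kcal/mol at PBE0-D3(BJ)/def2-TZVP//B3LYP-D3(BJ)/def2-SVP in the gas phase, in electronic energy, between the separate, relaxed molecules of the two sides. The remaining pair, which share a functional, give a reaction energy of -31.4 kcal/mol at ωB97X-D/6-311+G(d,p)//B3LYP-D3(BJ)/def2-SVP in the gas phase, in electronic energy, between the separate, relaxed molecules of the two sides and a reaction energy of -27.5 kcal/mol at ωB97X-D/def2-TZVP//B3LYP-D3(BJ)/def2-SVP in the gas phase, in electronic energy, between the separate, relaxed molecules of the two sides.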